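Two bonds have to be made in `O=C1CC[N+:9](=[CH2:2])[N-:6]1.COC(=O)O[CH:4]=[CH2:5]>>COC(=O)O[C@H:4]1[CH2:2][N:9]2CCC(=O)[N:6]2[CH2:5]1`: C2-C4 and N6-C5. C2 is the methylene carbon on N9, and N6 is the ring nitrogen with the negative formal charge. C4 carries the methoxycarbonyloxy group, and C5 is the methylene end of the alkene. The bond C2-N9 is drawn double on the left and drops to a single bond on the right. C4-C5 is also drawn double and drops to a single bond. The new ring holds C2, N9, N6, C5 and C4. The step drawn here, read from left to right, is a 1,3-dipolar cycloaddition of an azomethine imine to an alkene. The transition state of this path has the exo shape.

One saddle point, then, but what does "the barrier" of it mean? Which kind of energy is meant, counted from which starting point, at which level? Those questions need answers before any figure can be read. Fix them first: the level is ωB97M-V/def2-TZVP//B3LYP-D3(BJ)/def2-SVP in the gas phase, the energies are given in electronic energy and a barrier is counted from the separated molecules, unless something else is named. With that settled, the step has a barrier that comes to 11.3 kcal/mol in electronic energy above the separated molecules at ωB97M-V/def2-TZVP//B3LYP-D3(BJ)/def2-SVP in the gas phase.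

What becomes of that figure when the count starts elsewhere? The path begins at a minimum of its own, the complex of the two partners. That start gives a barrier that comes to 18.3 kcal/mol in electronic energy above the complex of the two partners at ωB97M-V/def2-TZVP//B3LYP-D3(BJ)/def2-SVP in the gas phase. How far apart do the two zeros lie on the geometry's own level? Counted from the complex of the two partners the barrier in electronic energy at B3LYP-D3(BJ)/def2-SVP in the gas phase is 9.1 kcal/mol higher than counted from the separated molecules. One caution: in a basis of this size each partner borrows the other's basis functions once the two are close, which lowers the complex and the transition state by a few kcal/mol against the separated molecules (basis-set superposition).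

And what happens to the height when the method changes? Hold the structures and replace the level alone. Level after level on the same structures (the saddle point and the minima on both sides, from B3LYP-D3(BJ)/def2-SVP), the barrier in electronic energy above the separated molecules in the gas phase reads 7.0 kcal/mol at B3LYP-D3(BJ)/def2-SVP, 14.5 kcal/mol at B3LYP/6-31G(d), 9.5 kcal/mol at M06-2X/6-311+G(d,p), 10.9 kcal/mol at ωB97X-D/6-311+G(d,p) and 11.3 kcal/mol at ωB97M-V/def2-TZVP. How large is each departure from the first entry in that row? With B3LYP-D3(BJ)/def2-SVP as the reference, B3LYP/6-31G(d)//B3LYP-D3(BJ)/def2-SVP gives a barrier, counted from the separated molecules, that is 7.5 kcal/mol higher, in electronic energy in the gas phase. Next in the row, with B3LYP-D3(BJ)/def2-SVP as the reference, M06-2X/6-311+G(d,p)//B3LYP-D3(BJ)/def2-SVP gives a barrier, counted from the separated molecules, that is 2.5 kcal/mol higher, in electronic energy in the gas phase. For the entry after that, with B3LYP-D3(BJ)/def2-SVP as the reference, ωB97X-D/6-311+G(d,p)//B3LYP-D3(BJ)/def2-SVP gives a barrier, counted from the separated molecules, that is 3.9 kcal/mol higher, in electronic energy in the gas phase.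

Where does the step lead, once both new bonds stand? The step ends with a reaction energy of -36.8 kcal/mol in electronic energy between the minima at the two ends of the path at ωB97M-V/def2-TZVP//B3LYP-D3(BJ)/def2-SVP in the gas phase. The path also shows a reaction energy of -32.3 kcal/mol in electronic energy between the minima at the two ends of the path at B3LYP-D3(BJ)/def2-SVP in the gas phase.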